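Start with what is drawn, and ask what it commits anyone to: `CC/[CH:8]=[S+:1]/[O-:6].CC(C)(C)[C:4]#[CH:7]>>CC[C@@H:8]1[S:1][O:6][C:4](C(C)(C)C)=[CH:7]1`. An ethyl group and a hydrogen sit on C8, which is joined to S1, and S1 carries O6, with a formal plus charge on S1 and a formal minus charge on O6. On the alkyne, a tert-butyl group sits on C4 and a hydrogen on C7. As drawn, from left to right, this step is a 1,3-dipolar cycloaddition of a sulfine (a thiocarbonyl oxide) to an alkyne. This sulfine has two forms, and this step starts from the one with the larger group on carbon across from the oxygen; its barrier and reaction energy count from that form alone. Two bonds form, C8-C7 and O6-C4, and the product holds a ring of five atoms: C8, S1, O6, C4 and C7. That much can be read from the drawing. The rest needs a calculation: how high is the barrier, in which kind of energy, and counted from where?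

A number means something once its terms are fixed: unless the sentence names something else, read every energy as electronic energy at ωB97M-V/def2-TZVP on geometries from B3LYP-D3(BJ)/def2-SVP in the gas phase and every barrier as measured from the separated molecules. On those terms the calculation finds a barrier that comes to 19.6 kcal/mol above the separated molecules, in electronic energy at ωB97M-V/def2-TZVP//B3LYP-D3(BJ)/def2-SVP in the gas phase. Is that bare number enough? Molecules vibrate, and the first thing to ask about is their zero-point term. That term leaves a barrier that comes to 20.6 kcal/mol above the separated molecules, in electronic energy with zero-point energy at ωB97M-V/def2-TZVP//B3LYP-D3(BJ)/def2-SVP in the gas phase. Next comes a barrier that comes to 20.1 kcal/mol above the separated molecules, in enthalpy at ωB97M-V/def2-TZVP//B3LYP-D3(BJ)/def2-SVP in the gas phase. What remains once the count turns to free energy? The answer is a barrier that comes to 32.8 kcal/mol above the separated molecules, in free energy (harmonic, 1 atm) at ωB97M-V/def2-TZVP//B3LYP-D3(BJ)/def2-SVP in the gas phase. Two choices are still open, the low modes and the standard state. The treatment of low modes after Grimme gives each vibration an entropy between that of a harmonic oscillator and that of a free rotor, closer to the rotor the softer the vibration, while zero-point energy and enthalpy stay harmonic. That treatment gives a barrier that comes to 33.5 kcal/mol above the separated molecules, in free energy (low modes after Grimme, 1 atm) at ωB97M-V/def2-TZVP//B3LYP-D3(BJ)/def2-SVP in the gas phase. Changing the standard state gives a barrier that comes to 30.9 kcal/mol above the separated molecules, in free energy (harmonic, 1 M) at ωB97M-V/def2-TZVP//B3LYP-D3(BJ)/def2-SVP in the gas phase. The same change with the Grimme treatment gives a barrier that comes to 31.6 kcal/mol above the separated molecules, in free energy (low modes after Grimme, 1 M) at ωB97M-V/def2-TZVP//B3LYP-D3(BJ)/def2-SVP in the gas phase.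

One question is left: where does the count begin? The two partners also form a complex, and that minimum at the reactant end of the path is a starting point of its own. From there the calculation places a barrier that comes to 23.6 kcal/mol above the complex of the two partners, in electronic energy at ωB97M-V/def2-TZVP//B3LYP-D3(BJ)/def2-SVP in the gas phase. The same saddle point also carries a barrier that comes to 26.1 kcal/mol above the complex of the two partners, in free energy (harmonic, 1 atm) at ωB97M-V/def2-TZVP//B3LYP-D3(BJ)/def2-SVP in the gas phase. With the Grimme treatment it carries a barrier that comes to 25.2 kcal/mol above the complex of the two partners, in free energy (low modes after Grimme, 1 atm) at ωB97M-V/def2-TZVP//B3LYP-D3(BJ)/def2-SVP in the gas phase. How far apart do the two zeros lie? Counted from the complex of the two partners the barrier in electronic energy at B3LYP-D3(BJ)/def2-SVP in the gas phase is 8.0 kcal/mol higher than counted from the separated molecules. One caution: in a basis of this size each partner borrows the other's basis functions once the two are close, which lowers the complex and the transition state by a few kcal/mol against the separated molecules (basis-set superposition).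

Where does the step lead? The path ends with a reaction energy of -59.8 kcal/mol between the minima at the two ends of the path, in electronic energy at B3LYP-D3(BJ)/def2-SVP in the gas phase. The step comes out with a reaction energy of -50.6 kcal/mol between the minima at the two ends of the path, in electronic energy at ωB97M-V/def2-TZVP//B3LYP-D3(BJ)/def2-SVP in the gas phase.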